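`O=C(C(F)(F)F)/[CH:7]=[CH:2]/[CH:1]=[CH:3]\[CH:10]=[C:6]=[O:9]`

Two ends of this chain carry the interest. C7 bears the trifluoroacetyl group and one hydrogen, and it is the outer end of the C7-C2 double bond. C6 is the ketene carbon, double-bonded to O9 on one side and to C10 on the other, with no hydrogen of its own. Between those ends run C2, C1, C3 and C10, with the C1-C3 double bond in the middle.

The reaction as drawn is `O=C(C(F)(F)F)/[CH:7]=[CH:2]/[CH:1]=[CH:3]\[CH:10]=[C:6]=[O:9]>>O=C(C(F)(F)F)[C@H:7]1[C:6](=[O:9])[CH:10]=[CH:3][CH:1]=[CH:2]1`. The step drawn here, read from left to right, is a six-electron ring closure of a dienylketene to a cyclohexa-2,4-dienone. Reading across the arrow, C6-C7 is the new bond. The product has a six-membered ring. C1-C2 rises to a double bond, and C10-C3 rises to a double bond. C2-C7 drops to a single bond, C3-C1 drops to a single bond, and C6-C10 drops to a single bond. C7 ends up carrying its hydrogen, the trifluoroacetyl group and ring bonds to C2 and C6.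

Anyone planning around this step wants to know how high the barrier is. But which barrier do we mean, when one saddle point can be quoted in several kinds of energy? And how far apart do those numbers sit?

For the starting figure, the level is ωB97M-V/def2-TZVP//B3LYP-D3(BJ)/def2-SVP in the gas phase and the energies are given in electronic energy, unless something else is named; a barrier is counted from the minimum at the reactant end of the path. On that footing the step costs an 8.9 kcal/mol barrier in electronic energy above the minimum at the reactant end of the path at ωB97M-V/def2-TZVP//B3LYP-D3(BJ)/def2-SVP in the gas phase.

Zero-point energy is the vibrational energy that a molecule holds even in its lowest vibrational state. With that term included, the step has an 8.7 kcal/mol barrier in electronic energy with zero-point energy above the minimum at the reactant end of the path at ωB97M-V/def2-TZVP//B3LYP-D3(BJ)/def2-SVP in the gas phase. Enthalpy comes next, with an 8.0 kcal/mol barrier in enthalpy above the minimum at the reactant end of the path at ωB97M-V/def2-TZVP//B3LYP-D3(BJ)/def2-SVP in the gas phase.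

Free energy comes after that, and here the step shows a 10.3 kcal/mol barrier in free energy (harmonic, 1 atm) above the minimum at the reactant end of the path at ωB97M-V/def2-TZVP//B3LYP-D3(BJ)/def2-SVP in the gas phase. Seen as a shift, going from electronic energy to free energy (harmonic, 1 atm) at B3LYP-D3(BJ)/def2-SVP in the gas phase raises the barrier, counted from the minimum at the reactant end of the path, by 1.4 kcal/mol. With the low modes handled differently, the step has a 9.8 kcal/mol barrier in free energy (low modes after Grimme, 1 atm) above the minimum at the reactant end of the path at ωB97M-V/def2-TZVP//B3LYP-D3(BJ)/def2-SVP in the gas phase.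

The standard state is the last switch on offer. The harmonic treatment then gives a 10.3 kcal/mol barrier in free energy (harmonic, 1 M) above the minimum at the reactant end of the path at ωB97M-V/def2-TZVP//B3LYP-D3(BJ)/def2-SVP in the gas phase. The low-mode treatment gives a 9.8 kcal/mol barrier in free energy (low modes after Grimme, 1 M) above the minimum at the reactant end of the path at ωB97M-V/def2-TZVP//B3LYP-D3(BJ)/def2-SVP in the gas phase.

Where does the step lead? The geometry stage shows a -20.8 kcal/mol reaction energy in electronic energy between the minima at the two ends of the path at B3LYP-D3(BJ)/def2-SVP in the gas phase. The step ends with a -23.0 kcal/mol reaction energy in electronic energy between the minima at the two ends of the path at ωB97M-V/def2-TZVP//B3LYP-D3(BJ)/def2-SVP in the gas phase.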